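The nitrone `C=CC[N+:6](=[CH2:7])[O-:1]` offers three reacting atoms in a row: O1, N6 and C7. C7 is a methylene end that carries hydrogens and nothing else. O1 bears the formal negative charge, and N6 bears the formal positive charge and the allyl group. The alkyne `[CH:8]#[C:9]CC` has two different ends: C8 is the terminal carbon with its hydrogen, and C9 carries the ethyl group.

Two bonds must form, one from C7 and one from O1, and the alkyne can offer either end to each. On the path named substituted carbon at oxygen, `C=CC[N+:6](=[CH2:7])[O-:1].CC[C:9]#[CH:8]>>C=CC[N:6]1[CH2:7][CH:8]=[C:9](CC)[O:1]1`, C7-C8 and O1-C9 form, and the product is `C=CCN1CC=C(CC)O1`. On the path named substituted carbon at carbon, `C=CC[N+:6](=[CH2:7])[O-:1].CC[C:9]#[CH:8]>>C=CC[N:6]1[CH2:7][C:9](CC)=[CH:8][O:1]1`, C7-C9 and O1-C8 form, and the product is `C=CC[N:6]1[CH2:7][C:9](CC)=[CH:8][O:1]1`. Each product is a five-membered ring made of O1, N6, C7 and both alkyne carbons. The ethyl-bearing ring carbon C9 is bonded to O1 in one product and to C7 in the other. In both, as drawn, C7-N6 drops to a single bond, and the triple bond of the alkyne becomes a double bond.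

Which end should go where? The forecaster reasoned that placing the ethyl-bearing C9 beside C7 would cost more than placing it beside O1. The forecaster reasoned that the orbital coefficients of the alkyne would be larger at C8 and that the relevant orbital of the nitrone would have its larger coefficient at C7. The forecaster argued that matching large with large would put C7 on C8 and O1 on C9. The forecaster expected that the substituted carbon at oxygen path would have the lower barrier. The forecaster expected that the ethyl group alone would give a gap that was clear but not large.

Unless something else is named, an energy here is an electronic energy at ωB97M-V/def2-TZVP on geometries from B3LYP-D3(BJ)/def2-SVP in the gas phase, and a barrier is counted from the separated molecules. Concerning the ordering of the two paths, the blind forecast that the substituted carbon at oxygen path would have the lower barrier holds: the barrier in electronic energy above the separated molecules at ωB97M-V/def2-TZVP//B3LYP-D3(BJ)/def2-SVP in the gas phase on the substituted carbon at carbon path, 14.2 kcal/mol, is higher than that on the substituted carbon at oxygen path, 11.8 kcal/mol. The blind forecast of 2.0 kcal/mol for the gap by which the substituted carbon at oxygen path would lie below the other, both barriers taken in electronic energy above the separated molecules at ωB97M-V/def2-TZVP//B3LYP-D3(BJ)/def2-SVP in the gas phase, came out 0.4 kcal/mol too small, which counts as a hit. In the calculation, the barrier in electronic energy above the separated molecules at ωB97M-V/def2-TZVP//B3LYP-D3(BJ)/def2-SVP in the gas phase of the substituted carbon at oxygen path lies 2.4 kcal/mol below that of the substituted carbon at carbon path. The substituted carbon at oxygen path is favoured over the substituted carbon at carbon path, of the paths computed.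

What do the two transition states look like? At each of them the reacting atoms form a ring of five atoms, O1, N6, C7, C8 and C9. By bond order is meant the Wiberg bond order in the IAO basis, by charge the IAO charge, at B3LYP-D3(BJ)/def2-SVP. C7-C8 has made 34% of its change in bond order at the transition state of the substituted carbon at oxygen path, and O1-C9 has made 26% of its change in bond order. In the rival structure, C7-C9 has made 34% of its change in bond order at the transition state of the substituted carbon at carbon path, and O1-C8 has made 28% of its change in bond order. The transition state is early in both paths.

The charges on the reacting atoms can then be set side by side. For the nitrone carbon, the charge on C7 at the transition state of the substituted carbon at carbon path, -0.20 e, and that at the transition state of the substituted carbon at oxygen path, -0.19 e, are about the same. For the nitrone oxygen, the charge on O1 at the transition state of the substituted carbon at carbon path, -0.43 e, is more positive than that at the transition state of the substituted carbon at oxygen path, -0.46 e. The alkyne carbons carry -0.29 e on C8 at the transition state of the substituted carbon at oxygen path and 0.03 e on C9. The same two atoms in the rival structure carry -0.18 e on C8 at the transition state of the substituted carbon at carbon path and -0.08 e on C9.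

The two ring products have their own energies relative to the starting molecules: the reaction energy in electronic energy between the separate, relaxed molecules of the two sides at ωB97M-V/def2-TZVP//B3LYP-D3(BJ)/def2-SVP in the gas phase on the substituted carbon at carbon path, -49.6 kcal/mol, is higher than that on the substituted carbon at oxygen path, -52.4 kcal/mol. For a second view of the barriers, the barrier in electronic energy above the separated molecules at B3LYP-D3(BJ)/def2-SVP in the gas phase on the substituted carbon at oxygen path, 7.1 kcal/mol, is lower than that on the substituted carbon at carbon path, 9.4 kcal/mol.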